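How does the chain in `C/[N:4]=[CH:2]/[CH-:9][N+:6]#[C:5]c1ccccc1F>>C[n:4]1[cH:2][cH:9][n:6][c:5]1-c1ccccc1F` become a ring, and how far can its barrier move from one calculation to another?

One bond has to be made, C5-N4, and no bond is broken outright. The step drawn here, read from left to right, is a ring closure of a C-imidoyl nitrile ylide to an imidazole. The reactant `C/[N:4]=[CH:2]/[CH-:9][N+:6]#[C:5]c1ccccc1F` is an open chain. N4 carries a methyl group and a double bond to C2, and C2 is joined to C9; these two carbons each carry one hydrogen. C9 bears the formal negative charge and is bonded to N6, which bears the formal positive charge and a triple bond to C5. C5 carries an ortho-fluorophenyl group. The two ends of the chain are therefore N4 and C5. Closing C5-N4 gives `C[n:4]1[cH:2][cH:9][n:6][c:5]1-c1ccccc1F`, with a new five-membered ring of N4, C2, C9, N6 and C5 and neither formal charge left. In a drawing with localised bonds, C2-N4 drops to a single bond, C9-C2 rises to a double bond, and C5-N6 drops to a double bond. N4 now bears the methyl group, C2 and C5, and C5 stands between N4 and N6.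

Barriers from the reactant at its lowest located minimum, in electronic energy, in the gas phase, on geometries optimised at B3LYP-D3(BJ)/def2-SVP. +0.4 kcal/mol: by so much this step's barrier moves from M06-2X/def2-TZVP, 3.3 kcal/mol, to ωB97M-V/def2-TZVP, 3.7 kcal/mol. Computed alike, 77 steps of its class show a median move of -1.3 kcal/mol; eight of ten of those steps lie between -1.8 kcal/mol and +0.8 kcal/mol: this step lies inside that span. The median move of the class, -1.3 kcal/mol, falls short of the allowance in size, so the allowance weighs more; the barrier at ωB97M-V/def2-TZVP of a next step computed alike is estimated by its barrier at M06-2X/def2-TZVP with the class's median added, give or take 2.1 kcal/mol: no fewer than eight of ten counted steps lay within the allowance. Before anything is added, this step's two barriers stand 0.4 kcal/mol apart; the sum with the median, 2.0 kcal/mol, is 1.7 kcal/mol off, within the allowance; on this step the median added makes the miss larger, not smaller. This step is one of the 77 steps counted.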